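Notes on this step, `N[C:8]1=CC[CH:1]=[C:2](N)[O:3]1>>N[C:8]1=CC[CH:1]1[C:2](N)=[O:3]`, starting with the drawing: C8 and C2 each carry an amino group, O3 links those two carbons, and C1, bonded to C2, bears one hydrogen. The bonds that change in this step: a carbon-carbon bond forms, a carbon-oxygen bond breaks, a carbon-oxygen single bond becomes a double bond and a carbon-carbon double bond becomes a single bond; the members of its class, steps that start from one molecule, drawn from a public data set and recomputed here, share this pattern. For the class it counts which bonds change and which of them share an atom, nothing else in the molecule; no member has more than 10 non-hydrogen atoms.

The reactant is a six-membered ring with one oxygen and two carbon-carbon double bonds, and a methylene group stands opposite that oxygen. Starting at C8, a double bond runs to an unlabelled ring carbon bearing one hydrogen, the methylene carbon comes next, then C1, and a second double bond joins C1 to C2. C8 has no hydrogen: its three neighbours are the amino nitrogen, O3 and that unlabelled carbon. C2 likewise has no hydrogen: its neighbours are its amino nitrogen, O3 and C1. C8-O3 breaks and C8-C1 forms. C2-O3 rises to a double bond and C2-C1 drops to a single bond. The product holds a four-membered all-carbon ring. C8-C1 is the new ring bond, C8 now has C1 in place of O3, and C1 now bears a primary amide group made up of C2, O3 and the amino group on C2.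

Geometries from B3LYP-D3(BJ)/def2-SVP; on them electronic energies in the gas phase, barriers from the minimum at the reactant end of the path. 61.5 kcal/mol at B3LYP/def2-SVP, 60.9 kcal/mol at B3LYP-D3(BJ)/def2-SVP: this step's barrier moves by -0.6 kcal/mol between the two. Among the 82 steps of its class computed alike the median move is -0.6 kcal/mol; between -1.8 kcal/mol and -0.1 kcal/mol lie eight of ten: this step lies inside that span. The class moves by -0.6 kcal/mol in the median, by less than its allowance; on a single step the median may help or not; for a next step of this class computed alike, add the class's median to its barrier at B3LYP/def2-SVP and allow 1.2 kcal/mol either way for the barrier at B3LYP-D3(BJ)/def2-SVP: the sum lay that near in eight of ten or more of the steps counted. Left as it stands, this step's 61.5 kcal/mol at B3LYP/def2-SVP lies 0.6 kcal/mol from its barrier at B3LYP-D3(BJ)/def2-SVP; once the median is added the distance is 0.0 kcal/mol (the sum: 60.9 kcal/mol): within the allowance. This step belongs to the 82 steps counted.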